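In `O=c1o[cH:4][c:1](C(F)(F)F)[cH:3][cH:5]1.C[C:8]#[C:9]C>>C[C:8]1=[C:9](C)[C@@H:4]2OC(=O)[C@H:5]1[CH:3]=[C:1]2C(F)(F)F`, C4 carries a hydrogen and is bonded to the ring oxygen, C5 carries a hydrogen and is bonded to the carbonyl carbon, and the trifluoromethyl group stands on C1, next to C4. C3 lies between C1 and C5. Each of the alkyne carbons C8 and C9 carries a methyl group. Two new bonds form, C5-C8 and C4-C9. C3-C1 rises to a double bond. C5-C3 drops to a single bond, C1-C4 drops to a single bond, and C8-C9 drops from a triple to a double bond. The step drawn here, read from left to right, is a Diels-Alder reaction of a 2-pyrone with an alkyne.

From these structures the forecaster expected a barrier above that of a simple open-chain diene. It reasoned that the ring must surrender its delocalised character at C4 and C5. The alkyne should be a poor partner, its two methyl groups donating only weakly. The forecaster thought that the trifluoromethyl group on C1 would help only slightly. The forecaster expected a strong release of energy from two pi bonds turning into two sigma bonds. It reasoned that the lost delocalisation and the bicyclic lactone should hold that release back.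

How high is the saddle point? Unless something else is named, an energy here is an electronic energy at ωB97M-V/def2-TZVP on geometries from B3LYP-D3(BJ)/def2-SVP in the gas phase, and a barrier is counted from the separated molecules. The climb to the saddle point is a barrier in electronic energy above the separated molecules at ωB97M-V/def2-TZVP//B3LYP-D3(BJ)/def2-SVP in the gas phase that comes to 23.3 kcal/mol. The blind forecast of 28.0 kcal/mol for the barrier in electronic energy above the separated molecules at ωB97M-V/def2-TZVP//B3LYP-D3(BJ)/def2-SVP in the gas phase came out 4.7 kcal/mol too high.

The starting point of the count is a choice of its own. The same saddle point, reached from the complex, stands as a barrier in electronic energy above the complex of the two partners at ωB97M-V/def2-TZVP//B3LYP-D3(BJ)/def2-SVP in the gas phase that comes to 29.1 kcal/mol. The geometry's own method offers the same comparison of the two zeros. Counted from the complex of the two partners the barrier in electronic energy at B3LYP-D3(BJ)/def2-SVP in the gas phase is 8.3 kcal/mol higher than counted from the separated molecules. One caution: in a basis of this size each partner borrows the other's basis functions once the two are close, which lowers the complex and the transition state by a few kcal/mol against the separated molecules (basis-set superposition).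

The next thing to vary is the method applied to the same structures. The barrier in electronic energy above the separated molecules in the gas phase, always with the saddle point and the minima on both sides as optimised at B3LYP-D3(BJ)/def2-SVP, comes to 18.6 kcal/mol at B3LYP-D3(BJ)/def2-SVP, 21.6 kcal/mol at M06-2X/6-311+G(d,p), 24.2 kcal/mol at M06-2X/def2-TZVP, 26.1 kcal/mol at ωB97X-D/def2-TZVP and 23.3 kcal/mol at ωB97M-V/def2-TZVP. Going from B3LYP-D3(BJ)/def2-SVP to M06-2X/6-311+G(d,p)//B3LYP-D3(BJ)/def2-SVP, in electronic energy in the gas phase, raises the barrier, counted from the separated molecules, by 3.0 kcal/mol, and going from B3LYP-D3(BJ)/def2-SVP to M06-2X/def2-TZVP//B3LYP-D3(BJ)/def2-SVP, in electronic energy in the gas phase, raises the barrier, counted from the separated molecules, by 5.6 kcal/mol. Likewise, going from B3LYP-D3(BJ)/def2-SVP to ωB97X-D/def2-TZVP//B3LYP-D3(BJ)/def2-SVP, in electronic energy in the gas phase, raises the barrier, counted from the separated molecules, by 7.5 kcal/mol.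

What remains is where the step leads. The path shows a -33.3 kcal/mol reaction energy in electronic energy between the minima at the two ends of the path at ωB97M-V/def2-TZVP//B3LYP-D3(BJ)/def2-SVP in the gas phase. The optimisation itself yields a -28.5 kcal/mol reaction energy in electronic energy between the minima at the two ends of the path at B3LYP-D3(BJ)/def2-SVP in the gas phase. The two sides show a -39.1 kcal/mol reaction energy in electronic energy between the separate, relaxed molecules of the two sides at ωB97M-V/def2-TZVP//B3LYP-D3(BJ)/def2-SVP in the gas phase. The blind forecast of -25.0 kcal/mol for the reaction energy in electronic energy between the separate, relaxed molecules of the two sides at ωB97M-V/def2-TZVP//B3LYP-D3(BJ)/def2-SVP in the gas phase came out 14.1 kcal/mol too high.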